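`[CH:7]#[CH:2].C1CC([S:3][OH:9])C1>>C1CC([S@:3]([CH:2]=[CH2:7])=[O:9])C1`

`[CH:7]#[CH:2].C1COC([S:3][OH:9])O1>>C1COC([S@:3]([CH:2]=[CH2:7])=[O:9])O1`

The two reactions drawn here belong to one class: read from left to right, each is a syn addition of a sulfenic acid to an alkyne over five centres, giving the vinyl sulfoxide.

Both reactions share the alkyne, whose carbons C2 and C7 each carry one hydrogen, and both share the reacting unit of the acid, a sulfur S3 bearing the hydroxyl group of O9 and H9. In each the same changes are drawn: C2-S3 forms, C7-H9 forms and O9-H9 breaks, so that H9 passes from oxygen to carbon. C7-C2, triple in the alkyne, is double in the product, and S3-O9 goes from single to double. The one group that differs is the substituent on S3, an atom that gains a bond. The cyclobutyl member carries a ring of four carbons there. The 1,3-dioxolan-2-yl member carries a five-membered ring of three carbons and two oxygens, attached through the carbon that lies between the two oxygens. The products are vinyl sulfoxides: S3 holds O9, the ring group and a vinyl group bound through C2, and C7 is the terminal vinyl carbon, now bearing the former H9.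

Both members' barriers are counted from the separated molecules; a gap is called only where it is larger than 1.0 kcal/mol; one set of geometries, from B3LYP-D3(BJ)/def2-SVP, serves both levels; the barriers are given in electronic energy, in the gas phase. At B3LYP/def2-SVP one finds a barrier of 12.6 kcal/mol for the cyclobutyl member and of 13.4 kcal/mol for the 1,3-dioxolan-2-yl member: 0.8 kcal/mol apart, and so too close to call. At B3LYP-D3(BJ)/def2-SVP the calculation gives 7.5 kcal/mol for the cyclobutyl member and 8.9 kcal/mol for the 1,3-dioxolan-2-yl member: the two lie 1.4 kcal/mol apart, and the cyclobutyl member has the lower barrier. Set against B3LYP/def2-SVP, B3LYP-D3(BJ)/def2-SVP moves the cyclobutyl member's barrier by -5.1 kcal/mol and the 1,3-dioxolan-2-yl member's by -4.5 kcal/mol; taken as the 1,3-dioxolan-2-yl member's barrier less the cyclobutyl member's, the gap is +0.8 kcal/mol at B3LYP/def2-SVP and +1.4 kcal/mol at B3LYP-D3(BJ)/def2-SVP, a move of 0.6 kcal/mol. Taking the counted pairs of the class together, 274 pairs of 197 reactions, the same change of level moves a barrier by 6.4 kcal/mol in the median and a pair's gap by 0.5 kcal/mol, sizes without sign; eight of ten gaps move by 1.0 kcal/mol or less; the order that is called at B3LYP/def2-SVP, in 125 pairs, stands at B3LYP-D3(BJ)/def2-SVP in 93, is turned round in 1 and is too close to call in 31; this pair is one of those counted. Should a further pair of this class come up, the gap at B3LYP/def2-SVP stands for the gap at B3LYP-D3(BJ)/def2-SVP, give or take 1.0 kcal/mol in eight cases of ten; a barrier by itself moves by 6.4 kcal/mol in the median, at least twice as far as a gap (0.5 kcal/mol); what is counted is what the change of level does to a pair's gap, not the error of either level. The gap of this pair moves by 0.6 kcal/mol, which lies within the 1.0 kcal/mol that covers eight cases of ten; too close to call at B3LYP/def2-SVP, the pair's order is called at B3LYP-D3(BJ)/def2-SVP: the cyclobutyl member has the lower barrier.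

How often such an estimate holds was counted on some computed cases of the class; for further cases it may hold less often.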